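`C[C:1]#[CH:4].N#CC[S:2][OH:3]`

Note to self, on one saddle point at several levels. C1 carries a methyl group and is triple-bonded to C4, the terminal carbon with one hydrogen of its own. S2 carries a methylene with a cyano group on it, and also O3, which holds H3. The step as drawn: `C[C:1]#[CH:4].N#CC[S:2][OH:3]>>C[C:1](=[CH2:4])[S@:2](CC#N)=[O:3]`. As drawn, from left to right, this step is a syn addition of a sulfenic acid to an alkyne over five centres, giving the vinyl sulfoxide.

Reading the drawing forward, H3 moves from O3 to C4, and S2 attaches to C1. C4-H3 and C1-S2 are the new bonds, and O3-H3 breaks. So two bonds form and one breaks.

The saddle point and the minima on both sides were optimised at B3LYP-D3(BJ)/def2-SVP, and every other level here is a single point on those geometries. How high is the barrier at each level? How large is the reaction energy at each? And how far does each single point sit from the geometry's own level?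

Unless the sentence names something else, read every energy as electronic energy at B3LYP-D3(BJ)/def2-SVP in the gas phase and every barrier as measured from the separated molecules. The geometry's own level gives a barrier of 9.6 kcal/mol at B3LYP-D3(BJ)/def2-SVP in the gas phase, in electronic energy, above the separated molecules. The first single point on this saddle point returns a barrier of 14.9 kcal/mol at B3LYP/6-31G(d)//B3LYP-D3(BJ)/def2-SVP in the gas phase, in electronic energy, above the separated molecules. Next on my list stands a barrier of 15.6 kcal/mol at M06-2X/6-31G(d)//B3LYP-D3(BJ)/def2-SVP in the gas phase, in electronic energy, above the separated molecules. Then, one basis set after another, comes a barrier of 19.1 kcal/mol at M06-2X/6-311+G(d,p)//B3LYP-D3(BJ)/def2-SVP in the gas phase, in electronic energy, above the separated molecules. The entry behind it is a barrier of 17.1 kcal/mol at M06-2X/def2-TZVP//B3LYP-D3(BJ)/def2-SVP in the gas phase, in electronic energy, above the separated molecules. Closing the list of barriers, I note a barrier of 15.7 kcal/mol at ωB97X-D/def2-TZVP//B3LYP-D3(BJ)/def2-SVP in the gas phase, in electronic energy, above the separated molecules.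

Now the product side of the step, in the same order. The geometry's own level gives a -24.9 kcal/mol reaction energy at B3LYP-D3(BJ)/def2-SVP in the gas phase, in electronic energy, between the separate, relaxed molecules of the two sides. The first single point returns a -23.8 kcal/mol reaction energy at B3LYP/6-31G(d)//B3LYP-D3(BJ)/def2-SVP in the gas phase, in electronic energy, between the separate, relaxed molecules of the two sides. Next on my list stands a -24.2 kcal/mol reaction energy at M06-2X/6-31G(d)//B3LYP-D3(BJ)/def2-SVP in the gas phase, in electronic energy, between the separate, relaxed molecules of the two sides. Then comes a -17.9 kcal/mol reaction energy at M06-2X/6-311+G(d,p)//B3LYP-D3(BJ)/def2-SVP in the gas phase, in electronic energy, between the separate, relaxed molecules of the two sides. The entry behind it is a -25.0 kcal/mol reaction energy at M06-2X/def2-TZVP//B3LYP-D3(BJ)/def2-SVP in the gas phase, in electronic energy, between the separate, relaxed molecules of the two sides. Closing this list, I note a -29.5 kcal/mol reaction energy at ωB97X-D/def2-TZVP//B3LYP-D3(BJ)/def2-SVP in the gas phase, in electronic energy, between the separate, relaxed molecules of the two sides.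

Back to the barrier, and to the distance of each single point from the geometry's own level, going down the same list. To start, in electronic energy in the gas phase, the change from B3LYP-D3(BJ)/def2-SVP to B3LYP/6-31G(d)//B3LYP-D3(BJ)/def2-SVP raises the barrier, counted from the separated molecules, by 5.3 kcal/mol. Next, in electronic energy in the gas phase, the change from B3LYP-D3(BJ)/def2-SVP to M06-2X/6-31G(d)//B3LYP-D3(BJ)/def2-SVP raises the barrier, counted from the separated molecules, by 6.0 kcal/mol. Then, in electronic energy in the gas phase, the change from B3LYP-D3(BJ)/def2-SVP to M06-2X/6-311+G(d,p)//B3LYP-D3(BJ)/def2-SVP raises the barrier, counted from the separated molecules, by 9.5 kcal/mol. The entry behind that one: in electronic energy in the gas phase, the change from B3LYP-D3(BJ)/def2-SVP to M06-2X/def2-TZVP//B3LYP-D3(BJ)/def2-SVP raises the barrier, counted from the separated molecules, by 7.5 kcal/mol. Finally, in electronic energy in the gas phase, the change from B3LYP-D3(BJ)/def2-SVP to ωB97X-D/def2-TZVP//B3LYP-D3(BJ)/def2-SVP raises the barrier, counted from the separated molecules, by 6.1 kcal/mol.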